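Start with the groups that sit on and next to the reacting atoms, and read them off this drawing: `CO[C:2]1=[CH:5][C:7](=O)[C@H:4]1c1ccco1>>CO/[C:2]([CH:5]=[C:7]=O)=[CH:4]\c1ccco1`. As drawn, from left to right, this step is an electrocyclic ring opening of a cyclobutenone to a vinylketene.

What do you see in the molecule on the left? The ring has four carbon atoms: C2, C5, C7 and C4. C2 carries a methoxy group through its oxygen and has a double bond to C5. C5 carries one hydrogen. C7 is the carbonyl carbon, doubly bonded to its oxygen and singly bonded to C5 and C4. And C4? It is the one saturated carbon of the ring and a stereocentre as drawn. It bears one hydrogen and a furan ring, attached through the furan carbon next to the furan oxygen. The methoxy group and the furan ring therefore stand on neighbouring ring atoms, C2 and C4, and C4 is also bonded to the carbonyl carbon.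

Which bond is lost? C7-C4 breaks, and it is the one bond that breaks in this step. It joins the carbonyl carbon to the carbon that bears the furan ring. What happens to the bonds around the rest of the ring? C7-C5 rises to a double bond. C2-C4 rises to a double bond. C5-C2 drops to a single bond. The drawings leave the bonds of the methoxy group and of the furan ring as they are.

The molecule on the right is an open chain with a ketene unit at one end, where C7 now bears only C5 and its oxygen. At the other end, C4 is no longer a stereocentre, and the drawing places the methoxy group on C2 and the furan ring on C4 on the same side of their double bond.

Counted from the minimum at the reactant end of the path; in this class one molecule passes through the saddle point; all at B3LYP-D3(BJ)/def2-SVP, geometries and harmonic frequencies too, as an ideal gas at 298.15 K and 1 atm. From electronic to Gibbs free energy a barrier adds three changes: zero-point energy, thermal enthalpy, and entropy times minus the temperature. A correction of -1.1 kcal/mol leads from 17.5 kcal/mol in electronic energy to 16.4 kcal/mol in free energy. 96 reactions of the class are counted: their median correction is -1.4 kcal/mol, and four of five run from -2.0 kcal/mol to -1.0 kcal/mol; here it lies inside that range. Among these reactions a correction of -1.4 kcal/mol brought the electronic barrier to the one in free energy, within a margin of 0.6 kcal/mol, in at least four cases in five. For this reaction the median correction gives 16.1 kcal/mol, the computed barrier 16.4 kcal/mol: a gap of 0.3 kcal/mol, inside the margin.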